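What can be read off the drawing alone? The reactant `C/[N:3]=[C:6](/O)C[C:4]#[CH:8]` is an open chain. N3 carries a methyl group and is doubly bonded to C6, which bears a hydroxy group. A methylene group links C6 to C4, and C4 is triply bonded to the terminal carbon C8, which carries a hydrogen. The product `C[N+:3]1=[C:6](O)C[C-:4]=[CH:8]1` is a ring of five atoms, drawn with a positive formal charge on N3 and a negative one on C4. One new bond is needed, N3-C8, and it forms as the ring closes. In the drawing the C4-C8 triple bond drops to a double bond.

What would one make of this with no number at hand? The forecaster reasoned that the product would lie high above the reactant, since it pictured an unrelieved separation of charge with no medium to soften it. It thought the carbanion at C4 would find no conjugation next to the saturated methylene group. From this the forecaster concluded that the transition state should look like the product and therefore come late. The barrier was expected to be very high, because the forecaster thought the cost of forcing a linear alkyne into the ring would add to the cost of separating charge. The forecaster also argued that a lone bond formation, with no proton transfer coupled to it, should run as one continuous stage.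

Before any energy is quoted, a sceptic asks what kind of energy it is and from where it counts: what follows is electronic energy at B3LYP-D3(BJ)/def2-SVP in the gas phase wherever nothing else is named, with each barrier counted from the minimum at the reactant end of the path. The same question applies to any statement on how developed a bond is: bond orders are Wiberg bond orders in the IAO basis.

Where do N3 and C8 stand at the start of the stretch that matters? In the calculation, at 1% of the stretch of the path in which the bonds change the electronic energy at B3LYP-D3(BJ)/def2-SVP in the gas phase is 54.2 kcal/mol above the minimum at the reactant end of the path, with N3-C8 at 2.28 Å (bond order 0.05). The next thing to look at is the same pair of atoms near the middle of that stretch, where at 52% of that stretch the energy is 73.6 kcal/mol, with N3-C8 at 1.90 Å (bond order 0.38).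

How high is the top itself? The path's own summit corresponds to a barrier of 74.2 kcal/mol in electronic energy above the minimum at the reactant end of the path at B3LYP-D3(BJ)/def2-SVP in the gas phase. Does a second treatment on the same geometry say something else? It yields a barrier of 72.6 kcal/mol in electronic energy above the minimum at the reactant end of the path at ωB97M-V/def2-TZVP//B3LYP-D3(BJ)/def2-SVP in the gas phase. On the height, then, the blind forecast of 48.0 kcal/mol for the barrier in electronic energy above the minimum at the reactant end of the path at B3LYP-D3(BJ)/def2-SVP in the gas phase lies 26.2 kcal/mol under the calculated value.

Where along the bond changes does that summit sit? The computed path says that the transition state lies at 60% of the stretch of the path in which the bonds change. As to position, the blind forecast that the transition state would be late does not hold: judged by how far the bond changes have come, the transition state is central.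

One question remains, whether the path holds a pause anywhere between its two ends. The forecast that the path would run in one stage holds: the path runs in one stage.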